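Which bonds change when this fluorinated aldehyde meets ethyl vinyl ether, and how high is the barrier of the step?

Let us begin with the ring of atoms in which the bonds change, and find it in the reaction as drawn: `F[C:9](=[CH2:2])[CH:6]=[O:7].CCO[CH:3]=[CH2:4]>>CCO[C@H:3]1[O:7][CH:6]=[C:9](F)[CH2:2][CH2:4]1`.

The step drawn here, read from left to right, is a hetero-Diels-Alder reaction of a heterodiene with an alkene.

At the saddle point the reacting atoms C2, C9, C6, O7, C3 and C4 form a ring of six atoms, and with ethoxy as the reference group that saddle point is endo. One partner, `[CH2:2]=[C:9](F)[CH:6]=[O:7]`, is a fluorinated aldehyde: C2 is a methylene end double-bonded to C9, C9 bears the fluorine and is joined to C6, and C6 is the aldehyde carbon, double-bonded to O7. The other partner, `[CH2:4]=[CH:3]OCC`, has a methylene end at C4, double-bonded to C3, and C3 bears the ethoxy group. Two bonds form, C2-C4 and O7-C3. C2-C9, C6-O7 and C4-C3 each drop to a single bond, and C9-C6 rises to a double bond. The new ring of `CCO[C@@H:3]1[CH2:4][CH2:2][C:9](F)=[CH:6][O:7]1` has O7 as its one oxygen, C3 now bears both O7 and the ethoxy group, and the fluorine stands on the new double bond at C9.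

Both barriers count from the separated molecules, at B3LYP-D3(BJ)/def2-SVP in the gas phase, with geometries and harmonic frequencies of that level; in this class two molecules meet at the saddle point.

The energy that vibrations keep at absolute zero, the zero-point energy, differs between starting point and saddle point: that difference is added to the electronic barrier.

This step has an electronic barrier of 11.7 kcal/mol; with zero-point energy it stands at 13.5 kcal/mol: a correction of +1.8 kcal/mol.

153 of this class's steps give a median correction of +1.7 kcal/mol; their middle four fifths span +1.4 kcal/mol to +2.0 kcal/mol; the step told here lies inside that range.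

With 1.7 kcal/mol added, the electronic barrier met the barrier with zero-point energy within 0.3 kcal/mol in at least four of five counted steps; the same serves for a further step of the class.

Tried on this step: 11.7 kcal/mol and 1.7 kcal/mol add up to 13.4 kcal/mol; the calculation gives 13.5 kcal/mol: 0.1 kcal/mol off, inside the margin.

How often such an estimate holds was counted on some computed cases of the class; for further cases it may hold less often.

On the same geometries the more reliable ωB97M-V/def2-TZVP gives this step an electronic barrier of 19.8 kcal/mol.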